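Let me set the step down: `C=C[C:6](C(=O)OC)=[N+:1]=[N-:9].CO[C:5]#[C:3]C>>C=C[C@@:6]1(C(=O)OC)[N:1]=[N:9][C:5](OC)=[C:3]1C`. Two bonds have to be made, C6-C3 and N9-C5. No bond has to break outright. C6-N1 drops to a single bond. C3-C5 is drawn triple on the left and double on the right. C6 carries the ester group and the vinyl group. C5 carries the methoxy group, and C3 carries the methyl group. The step drawn here, read from left to right, is a 1,3-dipolar cycloaddition of a diazo compound to an alkyne.

I now go to the saddle point, where the reacting atoms C6, N1, N9, C5 and C3 form a ring. The saddle point and the minima on both sides were optimised at B3LYP-D3(BJ)/def2-SVP in the gas phase. Every other level I take up is a single point on those geometries. How high is the barrier? How much energy does the step release? And how far do those two numbers differ from level to level?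

I start at home. Unless something else is named, barriers are counted from the separated molecules and given in electronic energy, in the gas phase, at B3LYP-D3(BJ)/def2-SVP. The calculation gives a barrier that comes to 17.1 kcal/mol in electronic energy above the separated molecules at B3LYP-D3(BJ)/def2-SVP in the gas phase. For the whole step I have a reaction energy that comes to -48.7 kcal/mol in electronic energy between the separate, relaxed molecules of the two sides at B3LYP-D3(BJ)/def2-SVP in the gas phase.

Now I keep the functional and swap the basis set. This brings a barrier that comes to 15.6 kcal/mol in electronic energy above the separated molecules at B3LYP-D3(BJ)/6-31G(d)//B3LYP-D3(BJ)/def2-SVP in the gas phase. The whole step stands at a reaction energy that comes to -52.0 kcal/mol in electronic energy between the separate, relaxed molecules of the two sides at B3LYP-D3(BJ)/6-31G(d)//B3LYP-D3(BJ)/def2-SVP in the gas phase. What is the shift? In electronic energy in the gas phase, the change from B3LYP-D3(BJ)/def2-SVP to B3LYP-D3(BJ)/6-31G(d)//B3LYP-D3(BJ)/def2-SVP lowers the barrier, counted from the separated molecules, by 1.5 kcal/mol.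

I move on to another functional and begin with its split-valence basis set. Here I find a barrier that comes to 21.9 kcal/mol in electronic energy above the separated molecules at ωB97X-D/def2-SVP//B3LYP-D3(BJ)/def2-SVP in the gas phase. Across the step I get a reaction energy that comes to -55.0 kcal/mol in electronic energy between the separate, relaxed molecules of the two sides at ωB97X-D/def2-SVP//B3LYP-D3(BJ)/def2-SVP in the gas phase. I write the shift down too. In electronic energy in the gas phase, the change from B3LYP-D3(BJ)/def2-SVP to ωB97X-D/def2-SVP//B3LYP-D3(BJ)/def2-SVP raises the barrier, counted from the separated molecules, by 4.8 kcal/mol.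

Same functional, triple-zeta basis set. I now have a barrier that comes to 25.4 kcal/mol in electronic energy above the separated molecules at ωB97X-D/def2-TZVP//B3LYP-D3(BJ)/def2-SVP in the gas phase. The step itself comes out with a reaction energy that comes to -49.3 kcal/mol in electronic energy between the separate, relaxed molecules of the two sides at ωB97X-D/def2-TZVP//B3LYP-D3(BJ)/def2-SVP in the gas phase. Again I ask for the shift. In electronic energy in the gas phase, the change from B3LYP-D3(BJ)/def2-SVP to ωB97X-D/def2-TZVP//B3LYP-D3(BJ)/def2-SVP raises the barrier, counted from the separated molecules, by 8.3 kcal/mol.

I hold that basis set and change the functional. This level brings a barrier that comes to 22.4 kcal/mol in electronic energy above the separated molecules at ωB97M-V/def2-TZVP//B3LYP-D3(BJ)/def2-SVP in the gas phase. From one side of the step to the other I note a reaction energy that comes to -52.8 kcal/mol in electronic energy between the separate, relaxed molecules of the two sides at ωB97M-V/def2-TZVP//B3LYP-D3(BJ)/def2-SVP in the gas phase. And the shift? In electronic energy in the gas phase, the change from B3LYP-D3(BJ)/def2-SVP to ωB97M-V/def2-TZVP//B3LYP-D3(BJ)/def2-SVP raises the barrier, counted from the separated molecules, by 5.3 kcal/mol.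

One level remains, with a functional and a basis set of its own. There I find a barrier that comes to 22.7 kcal/mol in electronic energy above the separated molecules at M06-2X/6-311+G(d,p)//B3LYP-D3(BJ)/def2-SVP in the gas phase. For the step as a whole I write down a reaction energy that comes to -49.0 kcal/mol in electronic energy between the separate, relaxed molecules of the two sides at M06-2X/6-311+G(d,p)//B3LYP-D3(BJ)/def2-SVP in the gas phase. The last shift completes my list. In electronic energy in the gas phase, the change from B3LYP-D3(BJ)/def2-SVP to M06-2X/6-311+G(d,p)//B3LYP-D3(BJ)/def2-SVP raises the barrier, counted from the separated molecules, by 5.6 kcal/mol.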